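`c1cc[c:9]2[c:8](c1)[C@H:1](c1ncco1)[CH2:5]2>>c1cc[c:9](=[CH2:5])/[c:8](=[CH:1]/c2ncco2)c1`

`c1c[c:8]2[c:9]([cH:4][cH:7]1)[CH2:5][C@H:1]2C1CC1>>c1c/[c:8](=[CH:1]\C2CC2)[c:9](=[CH2:5])[cH:4][cH:7]1`

The pair shown is made of two reactions of a single class: each time, from left to right as drawn, an electrocyclic ring opening of a cyclobutene.

The oxazol-2-yl member and the cyclopropyl member share one frame on the left-hand side: a six-membered carbon ring fused at C8 and C9 to a four-membered ring that also holds C1 and C5. In this four-membered ring, C8 is bonded to C1, C1 to C5, and C5 to C9; C5 is a methylene carbon, and C1 bears one hydrogen and one substituent. On the right-hand side of each reaction stands a single six-membered carbon ring carrying two exocyclic double bonds, and the four-membered ring is gone. C5-C1 breaks. C5-C9 rises to a double bond, with C5 as a terminal methylene, and C8-C1 rises to a double bond. C8-C9 drops to a single bond. The one group that is changed stands on C1: in the oxazol-2-yl member it is a five-membered oxazole ring, bonded through its carbon between oxygen and nitrogen, and in the cyclopropyl member a three-membered carbon ring. On both sides of each reaction this group is bonded directly to C1, an atom whose bonds change; on the right-hand side C1 is the substituted end of the C8-C1 double bond.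

Neither kind of energy has structures of its own: structures and harmonic frequencies are those of B3LYP-D3(BJ)/def2-SVP; for both members the reaction energy is taken between the reactant and the product, each at its lowest located minimum, right-hand side less left-hand side; the level B3LYP-D3(BJ)/def2-SVP and the gas phase are common to the four reaction energies; which member has the lower, that is the more negative, reaction energy is said only for differences above 1.0 kcal/mol; the conditions behind a free energy are an ideal gas at 1 atm for each molecule, and 298.15 K. The oxazol-2-yl member has a reaction energy of 6.9 kcal/mol in electronic energy, the cyclopropyl member one of 12.7 kcal/mol, so that the oxazol-2-yl member lies 5.8 kcal/mol lower. Taken in free energy, the reaction energy is 5.4 kcal/mol in the oxazol-2-yl member's case and 10.6 kcal/mol in the cyclopropyl member's; the oxazol-2-yl member's reaction energy is the lower of the two, by 5.2 kcal/mol. The difference, the cyclopropyl member's reaction energy less the oxazol-2-yl member's, is itself a reaction energy: that of a formal exchange, the cyclopropyl member's reaction run forwards and the oxazol-2-yl member's run backwards. Between electronic energy and free energy the shifts in reaction energy are -1.5 kcal/mol for the oxazol-2-yl member, -2.1 kcal/mol for the cyclopropyl member; the difference reads +5.8 kcal/mol in electronic energy and +5.2 kcal/mol in free energy and so changes by 0.6 kcal/mol. In this class, where 177 pairs of 120 reactions are counted, the median sizes are 1.2 kcal/mol for the shift of a reaction energy and 0.4 kcal/mol for the change of a difference; in eight pairs out of ten the change stays at 0.7 kcal/mol or less; ranking is possible in electronic energy for 114 pairs: in free energy the ranking comes out the same in 108, opposite in none, too close to call in 6; the pairs counted for the class include this pair. If a pair is a new one of this class, the difference in electronic energy serves as the estimate in free energy, to within 0.7 kcal/mol eight times out of ten; of the 114 ranked pairs the ranking survives in 108; one reaction energy alone shifts by 1.2 kcal/mol in the median, at least double the 0.4 kcal/mol of a difference; what is measured is the change of the kind of energy, not the error of the harmonic treatment. This pair's own difference changes by 0.6 kcal/mol between the two settings, within the rule's 0.7 kcal/mol; in electronic energy as in free energy, the lower reaction energy belongs to the oxazol-2-yl member.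

How often such an estimate holds was counted on some computed cases of the class; for further cases it may hold less often.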